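`O=[C:2]1[CH2:5][C@:7](c2ccncc2)(C(F)(F)F)[O:9]1`

The bonds C5-C7 and O9-C2 have to break in the step `O=[C:2]1[CH2:5][C@:7](c2ccncc2)(C(F)(F)F)[O:9]1>>O=[C:2]=[CH2:5].FC(F)(F)[C:7](c1ccncc1)=[O:9]`. C5-C2 rises to a double bond, and C7-O9 rises to a double bond. Reading the left side, `O=[C:2]1[CH2:5][C@:7](c2ccncc2)(C(F)(F)F)[O:9]1` is a four-membered ring of C2, C5, C7 and O9, with C2 carrying the exocyclic oxygen and C5 a methylene group. C7 bears four different neighbours: C5, O9, the trifluoromethyl group and a pyridine ring joined through the carbon opposite its nitrogen. On the right side, C2 and C5 leave as `C=C=O`, and C7 and O9 leave as `[O:9]=[C:7](c1ccncc1)C(F)(F)F`, which keeps both substituents on C7.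

The step drawn here, read from left to right, is a [2+2] cycloreversion of a beta-lactone to a ketene and a carbonyl compound.

The saddle point and the minima on both sides were optimised at B3LYP-D3(BJ)/def2-SVP, and each further level in this discussion is a single point on those structures. Three things stay open at this stage. How high is the saddle point above the ring? What reaction energy separates the two sides? And how far do these two numbers differ from level to level?

What follows is electronic energy at B3LYP-D3(BJ)/def2-SVP in the gas phase wherever nothing else is named, with each barrier counted from the reactant at its lowest located minimum. The calculation finds a barrier in electronic energy above the reactant at its lowest located minimum at B3LYP-D3(BJ)/def2-SVP in the gas phase that comes to 53.5 kcal/mol. For the two sides of the step it gives a reaction energy in electronic energy between the separate, relaxed molecules of the two sides at B3LYP-D3(BJ)/def2-SVP in the gas phase that comes to 32.1 kcal/mol.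

The discussion now takes the other levels in turn, according to what each one exchanges. The next level exchanges the basis set and keeps the functional. Its single point yields a barrier in electronic energy above the reactant at its lowest located minimum at B3LYP-D3(BJ)/6-31G(d)//B3LYP-D3(BJ)/def2-SVP in the gas phase that comes to 52.6 kcal/mol. For the two sides it yields a reaction energy in electronic energy between the separate, relaxed molecules of the two sides at B3LYP-D3(BJ)/6-31G(d)//B3LYP-D3(BJ)/def2-SVP in the gas phase that comes to 33.0 kcal/mol. In electronic energy in the gas phase, the change from B3LYP-D3(BJ)/def2-SVP to B3LYP-D3(BJ)/6-31G(d)//B3LYP-D3(BJ)/def2-SVP moves the barrier, counted from the reactant at its lowest located minimum, by 0.9 kcal/mol, which counts as about the same.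

The remaining level exchanges both the functional and the basis set. This single point returns a barrier in electronic energy above the reactant at its lowest located minimum at ωB97M-V/def2-TZVP//B3LYP-D3(BJ)/def2-SVP in the gas phase that comes to 57.9 kcal/mol. For the two sides it returns a reaction energy in electronic energy between the separate, relaxed molecules of the two sides at ωB97M-V/def2-TZVP//B3LYP-D3(BJ)/def2-SVP in the gas phase that comes to 33.3 kcal/mol. In electronic energy in the gas phase, the change from B3LYP-D3(BJ)/def2-SVP to ωB97M-V/def2-TZVP//B3LYP-D3(BJ)/def2-SVP raises the barrier, counted from the reactant at its lowest located minimum, by 4.4 kcal/mol.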